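Which groups sit on or next to the reacting atoms in this step, `C1CC1[C:8]([CH:9]=[CH2:3])=[O:2].C1C[CH:1]=[CH:6]1>>C1CC1[C:8]1=[CH:9][CH2:3][C@H:6]2CC[C@H:1]2[O:2]1`?

The step drawn here, read from left to right, is a hetero-Diels-Alder reaction of a heterodiene with an alkene.

The heterodiene is `[CH2:3]=[CH:9][C:8](=[O:2])C1CC1`, a vinyl ketone. Its reacting chain has four atoms: the carbonyl oxygen O2, the carbonyl carbon C8, the vinyl carbon C9 and the methylene end C3. A cyclopropyl ring stands on C8, and C3 bears hydrogens alone.

What does the second molecule bring? The alkene is `[CH:1]1=[CH:6]CC1`, cyclobutene, a ring of four carbons. Its double bond joins C6 and C1, and each of these two atoms carries a methylene group of that ring.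

What stands on the product side? It holds one molecule, `[CH:9]1=[C:8](C2CC2)[O:2][C@@H:1]2CC[C@@H:6]2[CH2:3]1`, with a six-membered ring of O2, C8, C9, C3, C6 and C1. That ring shares the C6-C1 bond with a four-membered carbon ring.

Which bonds differ between the two sides? Two bonds form, C3-C6 and O2-C1. C8-O2 drops to a single bond. C3-C9 drops to a single bond. C6-C1 drops to a single bond. C9-C8 rises to a double bond.

Energies, geometries and harmonic frequencies alike come from B3LYP-D3(BJ)/def2-SVP, gas phase; throughout this class two molecules become one; a reaction energy here is the product side's energy less the reactant side's, taken between the separate, relaxed molecules of the two sides.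

A correction of +5.3 kcal/mol leads from this step's reaction energy of -34.6 kcal/mol in electronic energy to -29.3 kcal/mol with zero-point energy.

Every vibration keeps some energy even at absolute zero, its zero-point energy; one molecule made from two has more vibrations than the two had together.

Over 22,029 computed steps of every class in which two molecules become one (up to 28 non-hydrogen atoms), the corrections have their median at +4.5 kcal/mol; +3.4 kcal/mol to +5.6 kcal/mol holds four in five; for a step whose class is not counted, that gives: electronic reaction energy plus 4.5 kcal/mol, margin 1.1 kcal/mol. That count is mostly of cycloadditions, though, and a whole class of any kind can lie outside its margin.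

In this class by itself 174 steps are counted: a median correction of +5.3 kcal/mol, with four in five from +4.9 kcal/mol to +6.0 kcal/mol; the step told here stands inside that range.

To estimate the reaction energy with zero-point energy of a further step of this class, add 5.3 kcal/mol to its electronic reaction energy and allow 0.7 kcal/mol, that range's farthest reach from its median; the margins told here describe the correction's spread, not the reaction energy's accuracy.

This step by the coarser rule: -30.1 kcal/mol, against -29.3 kcal/mol from the calculation, a gap of 0.8 kcal/mol, inside that rule's margin of 1.1 kcal/mol.

With the class's median, -34.6 kcal/mol plus 5.3 kcal/mol, the estimate for this step, -29.3 kcal/mol, meets the computed value to the tenth; the nearer estimate is the class's.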